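What can be read off the drawing before any energy is known? The fluoro member is drawn as `CO[c:1]1o[cH:7][cH:5][cH:6]1.FC[CH:4]=[O:8]>>CO[C@@:1]12O[C@@H:7]([CH:5]=[CH:6]1)[C@@H:4](CF)[O:8]2`. C1 of the furan carries the methoxy group, and C1-O8 forms. C7-C4 forms as well, with C4 being the aldehyde carbon. The methylene next to C4 carries a fluorine. The other member keeps the same furan and takes the aldehyde `O=CCc1cc(F)cc(F)c1`, in which that methylene carries a 3,5-difluorophenyl ring. The change sits next to an atom that gains a bond.

What should such a change do to the barrier? The forecaster reasoned that the barrier would depend chiefly on how strongly the substituent pulls electron density out of the carbonyl. It expected a fluorine on the carbon next to C4 to pull hard and to make C4 a good acceptor for C7. The forecaster thought that the ring fluorines would act over a greater distance and would activate the carbonyl less. It expected a contact between the aryl ring and the furan to recover part of the gap. The forecaster concluded that the fluoro member would have the lower barrier.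

Energies are given in electronic energy at ωB97M-V/def2-TZVP//B3LYP-D3(BJ)/def2-SVP in the gas phase and a barrier is counted from the separated molecules, unless something else is named. The blind forecast that the fluoro member would have the lower barrier holds: the barrier in electronic energy above the separated molecules at ωB97M-V/def2-TZVP//B3LYP-D3(BJ)/def2-SVP in the gas phase for the 3,5-difluorophenyl member, 12.3 kcal/mol, is higher than that for the fluoro member, 10.9 kcal/mol. On the size of the gap, the blind forecast of 1.5 kcal/mol for the gap by which the fluoro member would lie below the other, both barriers taken in electronic energy above the separated molecules at ωB97M-V/def2-TZVP//B3LYP-D3(BJ)/def2-SVP in the gas phase, came out 0.1 kcal/mol too large, which counts as a hit. Taken as a difference between the two members, the barrier in electronic energy above the separated molecules at ωB97M-V/def2-TZVP//B3LYP-D3(BJ)/def2-SVP in the gas phase of the 3,5-difluorophenyl member lies 1.4 kcal/mol above that of the fluoro member.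

What has to be known next is how the bonds stand at each transition state. By bond order is meant the Wiberg bond order in the IAO basis, by charge the IAO charge, at B3LYP-D3(BJ)/def2-SVP. The change sits beside C4, and the bond to ask about is C7-C4, with C1-O8 as its partner. C7-C4 is further along than C1-O8 at the transition state of the fluoro member, and at the transition state of the 3,5-difluorophenyl member, C1-O8 is less advanced than C7-C4.

How far have the forming bonds come on average, and what charges sit on C7, C1, C4 and O8? The two members are about the same in the mean share of their change in bond order that the two forming bonds have made, the charge on C7, the charge on C1, the charge on C4, the charge on O8 and the synchronicity, all at the transition state. Where does each transition state stand on the path? The transition state is central in both members.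

Where does the step end once both bonds have formed? The reaction energy in electronic energy between the separate, relaxed molecules of the two sides at ωB97M-V/def2-TZVP//B3LYP-D3(BJ)/def2-SVP in the gas phase for the fluoro member, -8.4 kcal/mol, and that for the 3,5-difluorophenyl member, -7.7 kcal/mol, are about the same.

One question remains: how far does the effect hang on the level of theory? The geometry's own level is the place to look. The barrier in electronic energy above the separated molecules at B3LYP-D3(BJ)/def2-SVP in the gas phase for the fluoro member, 8.0 kcal/mol, and that for the 3,5-difluorophenyl member, 8.9 kcal/mol, are about the same.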